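Which bonds change in the step below, and what does the calculation give for its barrier? In `O=[C:6]1[CH:2]=[C:8](C(F)(F)F)[C@H:1]1C(F)F>>O=[C:6]=[CH:2]/[C:8](C(F)(F)F)=[CH:1]/C(F)F`, a trifluoromethyl group sits on C8, a difluoromethyl group sits on C1, and an oxygen is doubly bonded to C6. The step drawn here, read from left to right, is an electrocyclic ring opening of a cyclobutenone to a vinylketene. The reactant `O=[C:6]1[CH:2]=[C:8](C(F)(F)F)[C@H:1]1C(F)F` is a four-membered ring of C6, C2, C8 and C1, in that order, with C2 and C8 as its alkene carbons. C1 is a stereocentre in the reactant and carries one hydrogen. In the product `O=[C:6]=[CH:2]/[C:8](=[CH:1]/C(F)F)C(F)(F)F`, an open chain runs from the oxygen through C6, C2, C8 and C1 to the difluoromethyl group. The ring opens where C6-C1 breaks. C6-C2 rises to a double bond, and C6 then stands between two double bonds, one to oxygen and one to C2. C8-C1 rises to a double bond. C2-C8 drops to a single bond. Every structure stays as optimised in the gas phase; a solvent model changes the energy alone; as its zero a barrier has the reactant at its lowest located minimum; the barriers told here are electronic energies, all at B3LYP-D3(BJ)/def2-SVP. The barrier of this step is 26.1 kcal/mol in the gas phase, 26.7 kcal/mol in a conductor-like polarizable continuum model of toluene; that makes a shift of +0.6 kcal/mol. Across the 919 steps counted in this class, a median shift of +0.8 kcal/mol is found, and a span of +0.3 kcal/mol to +1.1 kcal/mol for eight of ten; this step is one of the counted; it lies within that span. As for a further step of this class, the class's rule gives that step's barrier in the conductor-like model of toluene as the one in the gas phase plus 0.8 kcal/mol, plus or minus 0.5 kcal/mol, the span's greatest distance from the median; no error of a continuum model is in that margin, only the spread of the shift; more than half of the median shift is margin here (0.5 kcal/mol of 0.8 kcal/mol): the direction carries to a further step, the size much less so. This step's barrier by the rule is 26.1 kcal/mol plus 0.8 kcal/mol, which is 26.9 kcal/mol, while the conductor-like model of toluene gives 26.7 kcal/mol, and that leaves 0.2 kcal/mol, inside the margin; the barrier in the gas phase, left as it is, lies 0.6 kcal/mol from the value computed in the conductor-like model of toluene.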